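`[Ni:4]([Cl:1])(<-[C:6]1N(C=CN1C(C)C)C(C)C)[C@H:2](C(OC)=O)[CH2:5]c1nc(N)c2c(n1)n([C@@H]1O[C@H](CO)[C@H]([C@H]1O)O)nc2`

Begin with what stays the same on both sides of the step: the sugar ring with its hydroxyl groups, the fused heteroaryl with its amino group, the methyl ester on C2 and the isopropyl groups on the ring of C6. All of these ride through unchanged, so watch the atoms between them instead. Here is the step: `[Ni:4]([Cl:1])(<-[C:6]1N(C=CN1C(C)C)C(C)C)[C@H:2](C(OC)=O)[CH2:5]c1nc(N)c2c(n1)n([C@@H]1O[C@H](CO)[C@H]([C@H]1O)O)nc2>>[NiH:4]<-1(<-[C:6]2N(C(C)C)C=CN2C(C)C)(<-[CH:5](c2nc3n(ncc3c(n2)N)[C@H]2[C@@H]([C@H](O)[C@@H](CO)O2)O)=[CH:2]1C(=O)OC)[Cl:1]`. The step is a beta-hydride elimination at nickel. What sits on the metal? The ligands on Ni4 at the start include a diisopropyl imidazolylidene carbene and chloride. And the hydrogen? The drawing leaves it out, but at the start H5 and C5 are already held by Ni4, an agostic contact. What changes, then? As the drawing has it, Ni4-H5 forms, and C5-H5 breaks; C5 joins Ni4 as part of the bound alkene. The origin of the energies and structures is a neural network potential, OrbMol v2. Which spin state applies? The complex was taken as a singlet throughout.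

The forecaster was given the structures, the type of step, the method and a remark on the start, and no number. The forecaster reasoned that the agostic start had already done the hard work of bringing the bond to the metal, leaving C5-H5 to stretch and H5 to slide onto Ni4 in a short motion with a small barrier. The carbene on C6 looked like a strong donor competing with the alkyl bond to C2, which favoured turning C2 into a weaker-held alkene end, and chloride, a weak partner, seemed to tolerate the incoming hydride. The ester on C2 and the electron-poor heteroaryl on C5 promised a good acceptor alkene, stabilised by back-donation from nickel, and the same heteroaryl seemed to acidify C5-H5 a little. Against this stood the compact, well-stabilised start, and a nickel-hydrogen bond here did not seem to repay the lost carbon-hydrogen bond in full. The forecaster therefore placed the end modestly uphill, with the reverse insertion very easy. The forecaster also judged that this uphill character pointed to a late-ish saddle point, with Ni4-H5 already near its final hydride length.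

Now turn to the path. How tight is the contact at the outset? C5-H5 is 1.17 Å at the start, and at the start Ni4-C5 comes to 2.19 Å. How far does the hydrogen travel onto the metal? Ni4-H5 is 1.74 Å at the start, 1.44 Å at the transition state and 1.43 Å at the end. And the forecast for that saddle point? For Ni4-H5 at the saddle point the guess came to 1.47 Å, 0.03 Å too long. The saddle-point length of C5-H5 is left out, as the method fixes it less well. What happens to the carbon pair? At the start C2-C5 is 1.50 Å, at the saddle point 1.40 Å, at the end 1.36 Å. The bound alkene ends with its two groups on one side of the double bond. What do the other ligands do? Ni4-C6 stands at 1.94 Å at the transition state, against 2.00 Å at the start and 1.88 Å at the end. At the transition state Ni4-Cl1 stands at 2.28 Å; it is 2.21 Å at the start and 2.32 Å at the end. The angle C6-Ni4-H5 moves from 93° at the start to 83° at the saddle point and to 74° at the end. At the start C2 stands across Ni4 from C6, at the end the former H5 from Cl1, and no rearranged form was examined.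

Last come the energies. OrbMol v2 aims to copy ωB97M-V/def2-TZVPD, and a small network taught at that level on similar steps corrected its electronic energies. Zero-point energy is left out of the electronic energies, while a hydrogen moves in this step. The scale is gas-phase electronic energy, from the first minimum. The path crosses a barrier that comes to 7.3 kcal/mol. The path was followed from one starting conformer. How did the forecast do on that climb? For the barrier the guess came to 7.0 kcal/mol, 0.3 kcal/mol too low. And where does the path finish? Counted from the start, the final form is 4.2 kcal/mol higher. The guess of 3.0 kcal/mol for end minus start lay 1.2 kcal/mol too low.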